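What sits next to the atoms that react? The drawing has to answer that first: `c1cncc(-c2ccc([C:4]3=[CH:5][C:9](=[O:10])[C:6](=[O:2])[O:1]3)cc2)c1>>c1cncc(-c2ccc([C:4]([CH:5]=[C:9]=[O:10])=[O:1])cc2)c1.[C-:6]#[O+:2]`. The five-membered ring holds O1, C4, C5, C9 and C6. C6 lies between O1 and C9 and carries O2 as a carbonyl oxygen, and its neighbour C9 carries O10 the same way. C4 bears a phenyl ring, which in turn carries a pyridyl ring, and C5 bears one hydrogen.

The step drawn here, read from left to right, is a loss of carbon monoxide from a furan-2,3-dione to an alpha-oxoketene.

Two bonds must break, O1-C6 and C6-C9, and C6 leaves with O2 as carbon monoxide. In the drawn product O1-C4 rises to a double bond, C5-C4 drops to a single bond, C9-C5 rises to a double bond and C6-O2 rises to a triple bond.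

What has to be known is how much this costs. The forecaster pictured one transition state with both bonds stretching at once. The forecaster expected a barrier within reach of moderate heating for a ring of this kind. The forecaster reasoned that two single bonds would be traded for the strong triple bond of carbon monoxide and the ketene. The forecaster thought that the repulsion between the adjacent carbonyls would be released. The forecaster expected the two sides to lie close in electronic energy, with the products above, because the entropy gain would go uncounted.

Before any number can be trusted, what exactly is being counted?

Barriers are counted from the reactant at its lowest located minimum; unless something else is named they are given in electronic energy, in the gas phase, at ωB97M-V/def2-TZVP//B3LYP-D3(BJ)/def2-SVP.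

On that footing the calculation arrives at a 28.2 kcal/mol barrier in electronic energy above the reactant at its lowest located minimum at ωB97M-V/def2-TZVP//B3LYP-D3(BJ)/def2-SVP in the gas phase.

The blind forecast of 32.0 kcal/mol for the barrier in electronic energy above the reactant at its lowest located minimum at ωB97M-V/def2-TZVP//B3LYP-D3(BJ)/def2-SVP in the gas phase lies 3.8 kcal/mol over the calculated value.

What if the count starts somewhere else? The path has a zero of its own, and from there the calculation has a 28.1 kcal/mol barrier in electronic energy above the minimum at the reactant end of the path at ωB97M-V/def2-TZVP//B3LYP-D3(BJ)/def2-SVP in the gas phase.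

And what happens when the geometries stay and the level changes?

The barrier in electronic energy above the reactant at its lowest located minimum in the gas phase, always with the saddle point and the minima on both sides as optimised at B3LYP-D3(BJ)/def2-SVP, comes to 28.6 kcal/mol at B3LYP-D3(BJ)/def2-SVP, 31.1 kcal/mol at M06-2X/6-31G(d), 34.9 kcal/mol at PBE0-D3(BJ)/def2-SVP, 32.7 kcal/mol at PBE0-D3(BJ)/def2-TZVP and 28.2 kcal/mol at ωB97M-V/def2-TZVP.

How far does each level stand from the one that made the geometries? For the first, set against B3LYP-D3(BJ)/def2-SVP, M06-2X/6-31G(d)//B3LYP-D3(BJ)/def2-SVP raises the barrier, counted from the reactant at its lowest located minimum, by 2.5 kcal/mol, both in electronic energy in the gas phase. Next, set against B3LYP-D3(BJ)/def2-SVP, PBE0-D3(BJ)/def2-SVP//B3LYP-D3(BJ)/def2-SVP raises the barrier, counted from the reactant at its lowest located minimum, by 6.3 kcal/mol, both in electronic energy in the gas phase. Finally, set against B3LYP-D3(BJ)/def2-SVP, PBE0-D3(BJ)/def2-TZVP//B3LYP-D3(BJ)/def2-SVP raises the barrier, counted from the reactant at its lowest located minimum, by 4.1 kcal/mol, both in electronic energy in the gas phase.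

Where does the step lead?

The path has a reaction energy in electronic energy between the minima at the two ends of the path at ωB97M-V/def2-TZVP//B3LYP-D3(BJ)/def2-SVP in the gas phase that comes to 12.4 kcal/mol.

It also has a reaction energy in electronic energy between the minima at the two ends of the path at B3LYP-D3(BJ)/def2-SVP in the gas phase that comes to 19.3 kcal/mol.

The step shows a reaction energy in electronic energy between the separate, relaxed molecules of the two sides at ωB97M-V/def2-TZVP//B3LYP-D3(BJ)/def2-SVP in the gas phase that comes to 14.4 kcal/mol.

The blind forecast of 6.0 kcal/mol for the reaction energy in electronic energy between the separate, relaxed molecules of the two sides at ωB97M-V/def2-TZVP//B3LYP-D3(BJ)/def2-SVP in the gas phase lies 8.4 kcal/mol under the calculated value.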